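`CCOC(=O)[C:2]1=[CH:5][CH:9]=[CH:3][C:1](C)(C)[S:8]1`

Two methyl groups sit on C1 and an ethyl ester group sits on C2, and S8 is bonded to both of these carbons. The reaction as drawn is `CCOC(=O)[C:2]1=[CH:5][CH:9]=[CH:3][C:1](C)(C)[S:8]1>>CCOC(=O)[C:2](/[CH:5]=[CH:9]\[CH:3]=[C:1](C)C)=[S:8]`. The step drawn here, read from left to right, is a six-electron ring opening of a 2H-thiopyran, in which the bond from sulfur to the saturated ring carbon breaks, to an open-chain thiocarbonyl compound with a cis middle double bond. The reactant is a six-membered ring of five carbons and one sulfur. In it, C2 is double-bonded to C5 and C3 to C9, and each of C5, C9 and C3 carries one hydrogen. The product holds no ring: it is an open chain running from S8 through C2, C5, C9 and C3 to C1. S8-C1 is the one bond that breaks, and no bond forms between atoms that are apart in the reactant. S8-C2 rises to a double bond, giving the thiocarbonyl group at the end of the chain. C1-C3 rises to a double bond, which places the two methyl groups on a double-bond carbon at the other end. C9-C5 rises to a double bond in the middle of the chain. C3-C9 drops to a single bond, and C5-C2 drops to a single bond. One set of geometries, optimised at B3LYP-D3(BJ)/def2-SVP, serves both levels; reaction energies are differences between the reactant and the product, each at its lowest located minimum; the energies are electronic, in the gas phase. This step's reaction energy reads 12.8 kcal/mol at B3LYP/def2-SVP and 16.7 kcal/mol at B3LYP-D3(BJ)/def2-SVP, a shift of +3.9 kcal/mol. Within the class, over 290 counted steps, shifts run from +1.4 kcal/mol to +4.0 kcal/mol in eight cases of ten, with a median of +2.7 kcal/mol; among those counted, this step lies inside that span. For a further step in this class, the reaction energy at B3LYP-D3(BJ)/def2-SVP is estimated as the one at B3LYP/def2-SVP plus 2.7 kcal/mol, with a margin of 1.3 kcal/mol, as far as that span reaches from the median; what the margin covers is the shift's spread among the counted steps, not the error of either level. On this step: 12.8 kcal/mol plus 2.7 kcal/mol gives 15.5 kcal/mol, where B3LYP-D3(BJ)/def2-SVP gives 16.7 kcal/mol; the difference, 1.2 kcal/mol, is inside the margin. This step's reaction energy is better taken from ωB97M-V/def2-TZVP, which on the same geometries gives +23.8 kcal/mol.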